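The reaction as drawn, `COC(=O)[CH:7]=[N+:3]=[N-:9].C[CH:5]=[S:2]>>COC(=O)[C@@H:7]1[N:3]=[N:9][C@H:5](C)[S:2]1`, has an ester group and one hydrogen on C7, and a methyl group and one hydrogen on C5. As drawn, from left to right, this step is a 1,3-dipolar cycloaddition of a diazo compound to a thiocarbonyl group.

On the left stands the diazo compound `COC(=O)[CH:7]=[N+:3]=[N-:9]`, a methyl ester whose carbonyl carbon is joined to C7. C7 begins a chain of three atoms that runs through N3 to N9, with the formal positive charge on N3 and the formal negative charge on N9. Its partner `C[CH:5]=[S:2]` is thioacetaldehyde, with S2 double-bonded to C5. On the right stands `COC(=O)[C@@H:7]1[N:3]=[N:9][C@H:5](C)[S:2]1`, a neutral five-membered ring of C7, N3, N9, C5 and S2, with sulfur between the two carbons and the two neighbouring nitrogens joined by a double bond. The new bonds are C7-S2 and N9-C5: two bonds form, one at each end of the diazo chain. No bond is gone outright: C7-N3 drops to a single bond, and S2-C5 drops to a single bond. C7 and C5 each end up with four different substituents, and the drawing gives both a defined configuration.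

Both levels are run on one set of geometries, from B3LYP-D3(BJ)/def2-SVP; the energies are electronic, in the gas phase; a reaction energy is the difference between the separate, relaxed molecules of the two sides. The reaction energy of this step is -26.9 kcal/mol at M06-2X/def2-TZVP, -30.1 kcal/mol at ωB97M-V/def2-TZVP: the reaction energy shifts by -3.2 kcal/mol. Among the 71 steps counted for this class, the median shift is -3.3 kcal/mol and eight of ten fall between -4.0 kcal/mol and -2.6 kcal/mol; this step, one of those counted, lies inside that span. On a further step of the class, the class's rule gives its reaction energy at ωB97M-V/def2-TZVP as the one at M06-2X/def2-TZVP less 3.3 kcal/mol, allowing 0.7 kcal/mol, that span's farthest reach from its median; that margin is on the change of level alone. This step by the rule: -26.9 kcal/mol less 3.3 kcal/mol comes to -30.2 kcal/mol, against -30.1 kcal/mol at ωB97M-V/def2-TZVP; the difference, 0.1 kcal/mol, is inside the margin.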